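What could a forecaster see, and what stayed hidden? The forecaster could see the structures and the bonds that change, and it could see no number of the calculation. The drawing is this: `n1n(-c2[cH:4][cH:3][c:8]([N+](=O)[O-])cc2)nc(c1C(c1cc(c(c(OC)c1)OC)OC)=O)N1CCN(CC1)C(=O)C.[CH3:6]>>C1C=C([CH:4][C@H:3]([CH3:6])[C:8]=1[N+]([O-])=O)n1nc(c(N2CCN(C(=O)C)CC2)n1)C(c1cc(OC)c(OC)c(OC)c1)=O`. As drawn, the step is an addition of a small carbon radical to a ring carbon of a six-membered aromatic ring.

The structures can be read without any help. The substrate carries a nitrophenyl ring bound through a nitrogen of a triazole, and C8 bears the nitro group. C3 sits between C8 and C4 in that ring. In the product, C3 holds the methyl carbon C6 as well as its hydrogen, and C4 is drawn as a radical carbon. The drawing gives no energy and no length for the transition state. What has to be known is the height of the barrier and the length of C3-C6 at the saddle point.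

The forecaster reasoned from methyl addition to an unactivated benzene ring. It expected several features to bring the barrier down from that reference. It reasoned that attack at C3 would put unpaired spin on C8, and that the nitro group there would delocalize it strongly. It judged the methyl radical to be mildly nucleophilic and expected a favourable polar contribution from the electron-poor ring. Weak dispersion contact with the large substrate should help slightly, in the forecaster's view. For the forming bond, the forecaster expected an early transition state, because it thought the addition clearly exothermic. It reasoned that the greater driving force would leave the bond marginally longer than in methyl addition to benzene.

Any test of this needs a stated convention. Gas-phase electronic energy is meant, counted from the isolated molecules. Both energies and geometries were produced by OrbMol v2 (a neural network potential).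

How high does the barrier lie, then? The calculation arrives at a barrier that comes to 6.9 kcal/mol. The blind guess of 5.5 kcal/mol for the barrier lay 1.4 kcal/mol too low. A single initial conformer stands behind the barrier.

What separates the two sides in energy? The computed answer is a reaction energy that comes to -18.6 kcal/mol between the separated, relaxed molecules of the two sides.

How do the ring bonds at C3 respond? The optimised geometry shows C4-C3 measuring 1.38 Å in the path's first minimum and a C3-C8 distance of 1.38 Å in the path's first minimum. The next structure has C4-C3 measuring 1.41 Å at the saddle point and a C3-C8 distance of 1.41 Å in the transition state. The third structure has C4-C3 of length 1.49 Å at the product end of the path and a C3-C8 distance of 1.49 Å at the end of the path.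

What remains is the new bond. The calculation finds C3-C6 of length 1.55 Å at the path's end and a C3-C6 distance of 2.22 Å in the transition structure. The forecast of 2.32 Å for C3-C6 ended up 0.10 Å too long. The potential stands in for ωB97M-V with def2-TZVPD. The energy of the separated reactants was raised by four tenths of a kcal/mol, a shift fitted to DFT on steps of this kind.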